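A: Look at what surrounds the reacting atoms in `COC(=O)Oc1ccc[c:8]([N:3]=[N+:5]=[N-:9])[n:7]1>>COC(=O)Oc1ccc[c:8]2[n:3][n:5][n:9][n:7]12`. C8 carries the azide chain, N3 then N5 then N9, and the ring nitrogen N7 stands next to C8. The other ring carbon beside N7 carries an oxygen, and that oxygen belongs to the methyl carbonate group.

B: Which bond is new?

A: N7-N9 forms. The product `COC(=O)Oc1cccc2nnnn12` has a five-membered ring fused to the six-membered ring. The step drawn here, read from left to right, is an azide-tetrazole ring closure.

B: Before any calculation, what did the structures promise for the height of the barrier?

A: The forecaster reasoned that the carbonate oxygen would feed electron density into the ring and raise it on N7. It reasoned that the carbonyl would pull that density back through the same oxygen. The forecaster concluded that the net effect would be slightly withdrawing. A slightly depleted N7 should then make the closure slightly harder.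

B: And the energy of the product?

A: The forecaster expected the new bond and the second aromatic ring to pay. It expected the fused ring and lone-pair repulsion from the neighbouring carbonate oxygen to cost something. It concluded that the step would run downhill.

B: Now the calculation. How high is the barrier?

A: Let us fix the terms: barriers are counted from the reactant at its lowest located minimum; unless something else is named they are given in electronic energy, in the gas phase, at ωB97M-V/def2-TZVP//B3LYP-D3(BJ)/def2-SVP. The calculation finds a barrier of 23.7 kcal/mol in electronic energy above the reactant at its lowest located minimum at ωB97M-V/def2-TZVP//B3LYP-D3(BJ)/def2-SVP in the gas phase. The blind forecast of 24.0 kcal/mol for the barrier in electronic energy above the reactant at its lowest located minimum at ωB97M-V/def2-TZVP//B3LYP-D3(BJ)/def2-SVP in the gas phase was 0.3 kcal/mol too high, which counts as a hit.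

B: The path also has a minimum at its reactant end. Counted from that point, how high?

A: That count comes to a barrier of 22.1 kcal/mol in electronic energy above the minimum at the reactant end of the path at ωB97M-V/def2-TZVP//B3LYP-D3(BJ)/def2-SVP in the gas phase.

B: Same structures, other levels?

A: Keeping the structures of the saddle point and of the minima on both sides as B3LYP-D3(BJ)/def2-SVP gave them, the barrier in electronic energy above the reactant at its lowest located minimum in the gas phase is 23.6 kcal/mol at B3LYP-D3(BJ)/def2-SVP, 23.6 kcal/mol at PBE0-D3(BJ)/def2-TZVP, 24.7 kcal/mol at ωB97X-D/6-311+G(d,p), 25.3 kcal/mol at ωB97X-D/def2-SVP and 23.7 kcal/mol at ωB97M-V/def2-TZVP.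

B: Set each against the level of the geometry.

A: Taking them in turn, set against B3LYP-D3(BJ)/def2-SVP, PBE0-D3(BJ)/def2-TZVP//B3LYP-D3(BJ)/def2-SVP moves the barrier, counted from the reactant at its lowest located minimum, by 0.0 kcal/mol, which counts as about the same, both in electronic energy in the gas phase. Next, set against B3LYP-D3(BJ)/def2-SVP, ωB97X-D/6-311+G(d,p)//B3LYP-D3(BJ)/def2-SVP raises the barrier, counted from the reactant at its lowest located minimum, by 1.1 kcal/mol, both in electronic energy in the gas phase. Then, set against B3LYP-D3(BJ)/def2-SVP, ωB97X-D/def2-SVP//B3LYP-D3(BJ)/def2-SVP raises the barrier, counted from the reactant at its lowest located minimum, by 1.7 kcal/mol, both in electronic energy in the gas phase.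

B: Where does the step lead?

A: The path has a 6.3 kcal/mol reaction energy in electronic energy between the minima at the two ends of the path at B3LYP-D3(BJ)/def2-SVP in the gas phase. The path also has a 1.2 kcal/mol reaction energy in electronic energy between the minima at the two ends of the path at ωB97M-V/def2-TZVP//B3LYP-D3(BJ)/def2-SVP in the gas phase. The step ends with a 1.4 kcal/mol reaction energy in electronic energy between the separate, relaxed molecules of the two sides at ωB97M-V/def2-TZVP//B3LYP-D3(BJ)/def2-SVP in the gas phase. On the reaction energy, the blind forecast of -3.0 kcal/mol for the reaction energy in electronic energy between the separate, relaxed molecules of the two sides at ωB97M-V/def2-TZVP//B3LYP-D3(BJ)/def2-SVP in the gas phase was 4.4 kcal/mol too low.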